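Which groups sit on the atoms that react in `O=[C:9]=[CH:3]F.CC(C)C=[C:7]=[O:4]>>CC(C)/C=[C:7]1/[C@H:3](F)[C:9](=O)[O:4]1`? The left side holds two ketenes, and neither carries a formal charge. In the fluorine-bearing ketene, C3 carries a fluorine and a hydrogen and is double-bonded to C9, whose other double bond goes to an oxygen with no label. In the other ketene, C7 stands between O4 and a carbon that carries a hydrogen and an isopropyl group, with a double bond to each. The isopropyl group therefore sits one atom away from C7, and O4 carries nothing beyond its bond to C7.

As drawn, from left to right, this step is a [2+2] cycloaddition of two ketenes to a 4-alkylidene beta-lactone (the diketene type).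

Which atoms of one ketene join which atoms of the other? The terminal carbon C3 of the fluorine-bearing ketene joins the central carbon C7 of the isopropyl-bearing ketene: C3-C7 forms. The central carbon C9 of the fluorine-bearing ketene joins the oxygen O4: C9-O4 forms. Two bonds form, then, and each links one ketene to the other.

What becomes of the double bonds at these atoms? C3-C9 drops to a single bond. C7-O4 drops to a single bond.

What is new in the product? It holds a four-membered ring of three carbons and one oxygen. C3 now bears the fluorine, the hydrogen, C7 and C9, and the drawing gives it one fixed configuration. C7 bears C3, O4 and an exocyclic double bond to the isopropyl-bearing carbon, drawn with one fixed geometry. C9 is now the carbonyl carbon of the lactone, and O4 links it to C7.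

Both barriers count from the separated molecules, at B3LYP-D3(BJ)/def2-SVP, with geometries and harmonic frequencies of that level, as ideal gases at 298.15 K and 1 atm each; in this class two molecules meet at the saddle point. From electronic to Gibbs free energy a barrier adds three changes: zero-point energy, thermal enthalpy, and entropy times minus the temperature. This reaction's barrier: 12.7 kcal/mol in electronic energy, 25.4 kcal/mol in free energy; the correction is +12.7 kcal/mol. Two molecules become one unit at the saddle point, so free motion turns into vibration: the entropy term alone comes to +12.1 kcal/mol.

In the 272 reactions counted for this class the median correction is +14.0 kcal/mol, four in five from +13.1 kcal/mol to +14.9 kcal/mol; here it lies under that range. For a further reaction of the class: its electronic barrier plus 14.0 kcal/mol, margin 0.9 kcal/mol: enough in at least four of five counted reactions. 12.7 kcal/mol plus 14.0 kcal/mol makes 26.7 kcal/mol; computed: 25.4 kcal/mol; the gap, 1.3 kcal/mol, lies outside the margin.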